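`C[C:4]1=[N:2][C@H:6](c2ccc(C(F)(F)F)cc2)[CH2:3]1`

Only one thing differs between these two molecules: the group on C6. The 4-(trifluoromethyl)phenyl member is `C[C:4]1=[N:2][C@H:6](c2ccc(C(F)(F)F)cc2)[CH2:3]1` and the phenoxy member is `C[C:4]1=[N:2][C@H:6](Oc2ccccc2)[CH2:3]1`. Each is a four-membered ring holding one carbon-nitrogen double bond. In one, C6 bears the oxygen of the phenoxy group; in the other, a ring carbon of the aryl group.

What happens to such a ring can be read off the drawing, here for the 4-(trifluoromethyl)phenyl member: `C[C:4]1=[N:2][C@H:6](c2ccc(C(F)(F)F)cc2)[CH2:3]1>>C[C:4](/[N:2]=[CH:6]/c1ccc(C(F)(F)F)cc1)=[CH2:3]`. C3-C6 breaks, C3-C4 rises to a double bond, N2-C6 rises to a double bond and C4-N2 drops to a single bond. The varied group stands on C6, an atom that loses a bond.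

Three things have to be known about this group. How high is the barrier with each substituent? What does each transition state look like at C3-C6? Where does each step end?

Energies need a stated basis: here the level is ωB97M-V/def2-TZVP//B3LYP-D3(BJ)/def2-SVP in the gas phase, energies are told in electronic energy and a barrier is measured from the minimum at the reactant end of the path, save where something else is named. Now the barrier itself. Going from the phenoxy member to the 4-(trifluoromethyl)phenyl member raises the barrier in electronic energy above the minimum at the reactant end of the path at ωB97M-V/def2-TZVP//B3LYP-D3(BJ)/def2-SVP in the gas phase by 4.6 kcal/mol, from 28.2 kcal/mol to 32.8 kcal/mol. A barrier is one number per member; the structures at the saddle points have to be inspected next.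

How far a bond has changed needs a definition: bond orders are Wiberg bond orders in the IAO basis, at B3LYP-D3(BJ)/def2-SVP. The group stands on C6. The bond to ask about is C3-C6, the one that breaks. How much of its change has it made at the saddle point? The share of its change in bond order that C3-C6 has made at the transition state of the phenoxy member, 48%, and that at the transition state of the 4-(trifluoromethyl)phenyl member, 45%, are about the same. A share of bond order is one measure and a distance is another. How long is the breaking bond there? The optimised structures have C3-C6 measuring 2.08 Å at the transition state of the phenoxy member and C3-C6 measuring 2.11 Å at the transition state of the 4-(trifluoromethyl)phenyl member. Where does each saddle point stand between the two ends of its path? The transition state is central in both members.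

Then the other end of the path: where does the step arrive once the ring is open? The reaction energy in electronic energy between the minima at the two ends of the path at ωB97M-V/def2-TZVP//B3LYP-D3(BJ)/def2-SVP in the gas phase for the phenoxy member, -6.0 kcal/mol, is lower than that for the 4-(trifluoromethyl)phenyl member, -3.4 kcal/mol.

One question is left: how far do the barriers hang on the method? The calculation has a 24.8 kcal/mol barrier in electronic energy above the minimum at the reactant end of the path at B3LYP-D3(BJ)/def2-SVP in the gas phase for the phenoxy member. Beside it stands a 28.5 kcal/mol barrier in electronic energy above the minimum at the reactant end of the path at B3LYP-D3(BJ)/def2-SVP in the gas phase for the 4-(trifluoromethyl)phenyl member.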